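What happens, bond by bond, when `[CH2:6]=[CH:7]/[CH:2]=[CH:8]/CCC[C:3](=[CH2:9])OC` closes up to `CO[C@]12CCC=C[C@H]1CCC2`, and how high is the climb?

Good question, and we can take it slowly, starting with what the drawing shows. C3 carries the methoxy group and is doubly bonded to C9, a methylene end. A chain of three methylene groups runs from C3 to C8. C8 is doubly bonded to C2, C2 is singly bonded to C7, and C7 is doubly bonded to C6, the other methylene end. So C8, C2, C7 and C6 make up a diene, and C3 and C9 make up the alkene that it adds to.

Two bonds must form: C6-C9 joins the two methylene ends, and C8-C3 closes the chain. In the same step C2-C7 rises to a double bond, while C6-C7, C2-C8 and C9-C3 each drop to a single bond. The product has a six-membered ring fused to a five-membered ring, and the three-carbon chain belongs to the five-membered one.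

Before any numbers, let us see what one would expect from these structures. The forecaster reasoned that C8-C3 would join two substituted carbons and make C3 a quaternary center. The forecaster argued that the methoxy group would push electron density toward C9. From these two points one would expect C6-C9 to change before C8-C3. The forecaster expected a single stage with no intermediate on the way. Neither partner should be strongly activated, with a bare diene on one side and only a donor group on the other. The forecaster concluded that the barrier would be that of a moderately assisted cycloaddition. It expected a transition state in a central position along the path.

Now let us walk along the path, and one convention comes first: what follows is electronic energy at B3LYP-D3(BJ)/def2-SVP in the gas phase wherever nothing else is named, with each barrier counted from the minimum at the reactant end of the path. For the bonds we are watching, a second convention applies: by bond order is meant the Wiberg bond order in the IAO basis. Keep your eye on the two new contacts, C6-C9 and C8-C3.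

Take those two contacts at our first stop. At 3% of the stretch of the path in which the bonds change the electronic energy at B3LYP-D3(BJ)/def2-SVP in the gas phase is 11.3 kcal/mol above the minimum at the reactant end of the path, with C6-C9 at 2.60 Å (bond order 0.08), C8-C3 at 2.69 Å (0.05).

Where is the top of the climb? The transition state comes at 43% of the stretch of the path in which the bonds change. On its place along the path, the blind forecast that the transition state would be central does not hold: judged by how far the bond changes have come, the transition state is early.

How high is that top? The calculation gives a barrier in electronic energy above the minimum at the reactant end of the path at B3LYP-D3(BJ)/def2-SVP in the gas phase that comes to 23.4 kcal/mol. Beside it stands a barrier in electronic energy above the minimum at the reactant end of the path at ωB97M-V/def2-TZVP//B3LYP-D3(BJ)/def2-SVP in the gas phase that comes to 29.0 kcal/mol. The blind forecast of 26.0 kcal/mol for the barrier in electronic energy above the minimum at the reactant end of the path at B3LYP-D3(BJ)/def2-SVP in the gas phase came out 2.6 kcal/mol too high.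

Do the two new bonds change together or one after the other? C6-C9 reaches half of its change at 44% of the stretch of the path in which the bonds change, and C8-C3 reaches half of its change at 57% of that stretch. As to the sequence, the blind forecast that C6-C9 would change before C8-C3 along the path has the numbers leaning in its favor: they put C6-C9 ahead, though not by enough on every measure for a firm call.

And the profile of the whole path? The forecast that the path would run in one stage holds: the path has a single stage.

Our last stop lies at the product end, with both rings closed. At 98% of the stretch of the path in which the bonds change the electronic energy at B3LYP-D3(BJ)/def2-SVP in the gas phase is 13.0 kcal/mol below the minimum at the reactant end of the path, with C6-C9 at 1.56 Å (bond order 0.99), C8-C3 at 1.76 Å (0.87).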